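What does this step do to its atoms, and what margin should I keep for a further step of its class?

Let us take it from the drawing: `[N-:6]=[N+:3]=[O:9].COC(OC)[C:8]#[C:5]C>>COC(OC)[c:8]1[o:9][n:3][n:6][c:5]1C`.

The step drawn here, read from left to right, is a 1,3-dipolar cycloaddition of nitrous oxide to an alkyne.

On the alkyne `C[C:5]#[C:8]C(OC)OC`, C8 carries a dimethoxymethyl group, a carbon with two methoxy groups and one hydrogen, and C5 carries a methyl group. Neither alkyne carbon has a hydrogen of its own. The other partner, `[N-:6]=[N+:3]=[O:9]`, is a chain of three atoms with no substituent: N6 at one end with the formal negative charge, N3 in the middle with the formal positive charge, and O9 at the other end. The two ends are the atoms that react. O9 meets C8 and N6 meets C5, so two bonds form: O9-C8 and N6-C5. The product `COC(OC)[c:8]1[o:9][n:3][n:6][c:5]1C` is a single molecule with a ring of five atoms: C8, O9, N3, N6 and C5 in turn. Gone on the product side are the triple bond between C8 and C5 and the pair of formal charges on N6 and N3; the product as drawn carries no formal charge.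

Both levels are run on one set of geometries, from B3LYP-D3(BJ)/def2-SVP; the comparison is of electronic energies in the gas phase; a reaction energy is the difference between the separate, relaxed molecules of the two sides.

At B3LYP-D3(BJ)/def2-SVP this step's reaction energy is -44.4 kcal/mol; at B3LYP-D3(BJ)/def2-TZVP it is -38.1 kcal/mol: a shift of +6.3 kcal/mol.

Within the class, over 119 counted steps, the median shift is +5.8 kcal/mol and eight of ten fall between +5.3 kcal/mol and +6.3 kcal/mol; this step is among those counted and lies at the upper end of that span.

For a further step of this class, the class's rule gives that step's reaction energy at B3LYP-D3(BJ)/def2-TZVP as the one at B3LYP-D3(BJ)/def2-SVP plus 5.8 kcal/mol, usually to within 0.5 kcal/mol, as far as that span reaches from the median; such a margin covers the move from one level to the other and says nothing of the error left at the second.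

Applied to this step, the rule turns -44.4 kcal/mol into -38.6 kcal/mol (plus 5.8 kcal/mol), against -38.1 kcal/mol at B3LYP-D3(BJ)/def2-TZVP, a gap of 0.5 kcal/mol, inside the margin; without the median shift the two values lie 6.3 kcal/mol apart.

How often such an estimate holds was counted on some computed cases of the class; for further cases it may hold less often.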